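A: The piperazine ring stays as drawn on both sides of the step, with its two methyl groups flanking the nitrogen that carries the aryl group, and the fused ring system with its amino group, the pyrazole and the oxane ring all ride along untouched.

B: Only the acetyl group moves. `C1CC(CCO1)n1c(-c2c3n(ncnc3N)c(c2)-c2cccc(N3[C@@H](C)[CH2:4][N:5]([CH2:3][C@H]3C)[C:2](=[O:1])[CH3:6])c2)ccn1` Its carbonyl carbon C2 holds O1 and the methyl C6, and it is bonded to the ring nitrogen N5, whose other neighbours are the ring methylenes C3 and C4. The step is a rotation about the bond from carbon to nitrogen of a tertiary amide.

A: Where do the numbers come from?

B: OrbMol v2 (a neural network potential) yielded energies and structures.

A: First retell the forecast made from the drawing alone.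

B: The forecaster saw the acetyl group on the far nitrogen of the piperazine, with the bulky aryl end well away from it. The two ring methyls flanked the other nitrogen, which left C3 and C4 as plain methylenes with neither methyl beside them, and if those methyls were cis, as the stereo labels appeared to say, the ring was almost mirror-symmetric and the two rotamers had to come out about equal in energy. The barrier, the forecaster reasoned, then came almost wholly from breaking the conjugation between N5 and the carbonyl. In the gas phase nothing polar around the molecule steadied the ground state, which took a little off the cost for a dialkyl acetamide, and the clash of C6 with the ring methylenes took off a little too. The electron-withdrawing ring nitrogen made N5 a slightly poorer donor, though the forecaster judged that effect small. At the transition state the forecaster pictured N5 pyramidalised, its lone pair perpendicular to the carbonyl system, and the C2-N5 bond stretched as it lost its partial double character.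

A: What did the calculation find?

B: Values are gas-phase electronic energy, measured from the starting minimum. The turn demands a climb of 16.2 kcal/mol to the saddle point. The path started from a single starting conformer.

A: What became of the forecast figure for that barrier?

B: For the barrier the guess was 16.0 kcal/mol, 0.2 kcal/mol too low.

A: How do the two ends compare?

B: The end minus the start is -0.2 kcal/mol, too little to call one the lower. The side of O1 is held by C3 before the turn and by C4 after the turn.

A: What happens along the moving bond?

B: C2-N5 is 1.36 Å before the turn, 1.44 Å in the transition state and 1.36 Å after the turn.

A: How did the forecaster's figure for that bond fare?

B: For the axis at the saddle point the guess was 1.45 Å, 0.01 Å too long.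

A: What does N5 do during the turn?

B: Before the turn the total of the bond angles around N5 is 360°, at the transition state about 335°, after the turn 358°. At the saddle point both groups on N5 lean toward O1, one on each face of the carbonyl plane. At the saddle point the torsion angle O1-C2-N5-C3 comes to 62°; it is about 0° before the turn and about 160° after the turn. The torsion O1-C2-N5-C4 reads -63° in the transition state, against about 175° before the turn and about 0° after the turn.

A: And the acetyl group itself?

B: Before the turn C2-O1 is 1.22 Å, at the saddle point 1.20 Å, after the turn 1.22 Å. C2-C6 passes from 1.51 Å through 1.50 Å in the transition state to 1.51 Å.

A: Any other saddle point on the map?

B: Just one of the two paths over the top was computed.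

A: And the reference behind these energies?

B: The potential approximates ωB97M-V/def2-TZVPD.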